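The forecaster saw the drawn structures and the list of bonds that change, and it saw no number from the calculation. The step as drawn is `[NH2+:9]([C@:10](OC(C)(C)C)(Oc1ccccc1)[O-:8])C[C@@H]1[C@H](O[C@@H](n2cnc3c2ncnc3N)[C@@H]1O)CO.c1ccc[c:1]([nH:2]1)=[O:6]>>C([C@H]1[C@@H](O)[C@H](n2cnc3c2ncnc3N)O[C@@H]1CO)[NH:9][C@:10](Oc1ccccc1)([OH:8])OC(C)(C)C.[c:1]1(cccc[n:2]1)[OH:6]`. As drawn, the step is a proton relay by way of 2-pyridone which converts a zwitterionic tetrahedral adduct into the neutral form.

On the left, C10 carries a tert-butoxy oxygen, a phenoxy oxygen, the negatively charged O8 and the positively charged N9, and N9 holds H9. The pyridone holds H2 on N2 and has O6 double-bonded to C1. On the right, the former H2 sits on O8, the former H9 sits on O6, and N9 is a neutral nitrogen. Two bonds form, O8-H2 and H9-O6, and two break, N9-H9 and N2-H2.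

The forecaster pictured a concerted double shuttle. It reasoned that the pyridone should bridge O8 and N9 through N2 and O6. The forecaster reasoned that charge separation across one carbon should be very costly in the gas phase. Zero-point effects on the moving protons and the free-energy correction were thought to keep the barrier low.

The forecaster expected an uneven transfer. It reasoned that the alkoxide at O8 should be the strongest driving force, so H2 should move first. H2 should then sit largely on O8 in the transition structure. The extra charge on O6 would then pull H9 off N9. The N9-H9 bond should be stretched but unbroken at the transition state, with the second proton expected in an early position.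

The geometries and energies were computed with OrbMol v2, which is a neural network potential. Gas-phase free energy (low modes treated after Grimme, 298 K, 1 atm) is meant, counted from the minimum at the start of the path; at the start of the path the molecules form a single complex.

How high is the climb? The calculation shows a barrier of 2.2 kcal/mol; the blind guess of 3.0 kcal/mol for the barrier came out 0.8 kcal/mol too high. The start is one located arrangement of the partners, in one conformer, which need not be the lowest.

Now the structures. Wiberg bond orders were computed with GFN2-xTB. Take the pyridone's bonds to the two protons. Here the computation yields N2-H2 at 1.04 Å at the reactant end and N2-H2 measuring 1.14 Å at the transition state. Beside these stands N2-H2 with a bond order of 0.61. For the new bond at O6, the optimised structures show an H9-O6 separation of 1.10 Å in the transition state and H9-O6 measuring 0.99 Å at the product end of the path, alongside H9-O6 with a bond order of 0.59 in the transition structure. The two bonds between heavy atoms show C10-O8 with a bond order of 1.18 and O6-C1 with a bond order of 1.26.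

The substrate's side remains. At O8 the saddle point shows O8-H2 with a bond order of 0.27. The computed geometries have O8-H2 of length 1.00 Å at the product end of the path and O8-H2 measuring 1.38 Å in the transition structure. The guess of 1.12 Å for O8-H2 came out 0.26 Å too short.

At N9 the saddle point shows N9-H9 with a bond order of 0.27. On length, the calculation returns N9-H9 of length 1.06 Å at the start of the path and N9-H9 measuring 1.44 Å at the transition state. The guess of 1.20 Å for N9-H9 proved 0.24 Å too short. The guess that H2 would move first did not hold: at the saddle point H9 sits largely on O6, while H2 is still largely on N2. The potential mimics ωB97M-V in def2-TZVPD. To agree with DFT on steps of this kind, the energy of the saddle point was lowered by three tenths of a kcal/mol.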